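`C=[C:5]1[O:4][C:8](=O)[C@@:6]1(C)C(=O)C(F)(F)F>>C=[C:5]=[O:4].C[C:6](C(=O)C(F)(F)F)=[C:8]=O`

`C=[C:5]1[O:4][C:8](=O)[C@:6]1(C)c1ccccn1>>C=[C:5]=[O:4].C[C:6](c1ccccn1)=[C:8]=O`

Taken from left to right as drawn, each of the two reactions is a [2+2] cycloreversion of a 4-alkylidene beta-lactone to two ketenes.

The single change between the two structures is the group on C6: a trifluoroacetyl group in the trifluoroacetyl member, a 2-pyridyl ring in the 2-pyridyl member. On the left-hand side of each reaction stands one molecule, built on a four-membered ring with an exocyclic methylene group. The ring atoms in sequence are C5, O4, C8 and C6; C5 bears the methylene group, C8 a carbonyl oxygen, and C6 a methyl group and the changed group. On the right-hand side stand two molecules. One is ketene, identical for both members, which holds C5, O4 and the methylene carbon. The other is a substituted ketene that holds C6 and C8. C6-C5 breaks and C8-O4 breaks, and the ring is gone. C6-C8 rises to a double bond, and O4-C5 rises to a double bond. On both sides the changed group is bonded directly to C6, an atom whose bonds change. The trifluoroacetyl member makes that bond through its carbonyl carbon, the 2-pyridyl member through the ring carbon next to the ring nitrogen.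

Only the level changes; the reaction energies stay electronic and in the gas phase; right-hand side less left-hand side, taken between the separate, relaxed molecules of the two sides: that is either member's reaction energy; lower means further towards the negative; at 1.0 kcal/mol or less apart, two reaction energies are too close to call; structures are not part of the comparison: reactants and products are those optimised at B3LYP-D3(BJ)/def2-SVP for both levels.

Taken at B3LYP-D3(BJ)/def2-SVP, the reaction energy is 16.9 kcal/mol in the trifluoroacetyl member's case and 24.7 kcal/mol in the 2-pyridyl member's, so that the trifluoroacetyl member lies 7.8 kcal/mol lower.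

The trifluoroacetyl member has a reaction energy of 17.9 kcal/mol at ωB97M-V/def2-TZVP, the 2-pyridyl member one of 26.1 kcal/mol: the trifluoroacetyl member is lower in reaction energy by 8.2 kcal/mol.

Subtracting the trifluoroacetyl member's reaction energy from the 2-pyridyl member's gives the energy of a formal exchange: the 2-pyridyl member's reaction forwards, the trifluoroacetyl member's backwards.

Between B3LYP-D3(BJ)/def2-SVP and ωB97M-V/def2-TZVP the shifts in reaction energy are +1.0 kcal/mol for the trifluoroacetyl member, +1.4 kcal/mol for the 2-pyridyl member; the difference reads +7.8 kcal/mol at B3LYP-D3(BJ)/def2-SVP and +8.2 kcal/mol at ωB97M-V/def2-TZVP and so changes by 0.4 kcal/mol.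

Within the class (40 counted pairs from 41 reactions), a reaction energy shifts by 0.3 kcal/mol in the median, a difference by 0.3 kcal/mol (sizes only); eight in ten differences change by 0.6 kcal/mol at most; 34 pairs can be ranked at B3LYP-D3(BJ)/def2-SVP, and at ωB97M-V/def2-TZVP the ranking is unchanged in 33, reversed in none and lost, as too close, in 1; this pair was itself counted for the class.

For a pair of the class that was not counted, the difference at B3LYP-D3(BJ)/def2-SVP is kept as the estimate at ωB97M-V/def2-TZVP, with 0.6 kcal/mol either way covering eight cases out of ten; of the 34 ranked pairs the ranking survives in 33; in this class one reaction energy alone shifts no more than a difference changes: 0.3 kcal/mol against 0.3 kcal/mol in the median; what is measured is the change of level, not the error of either level.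

The rule, applied to this pair, misses by 0.4 kcal/mol, within the 0.6 kcal/mol allowed; the ranking is the same both times: the trifluoroacetyl member lies lower at B3LYP-D3(BJ)/def2-SVP and at ωB97M-V/def2-TZVP.

How often such an estimate holds was counted on some computed cases of the class; for further cases it may hold less often.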